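`COC(=O)[C:8]1=[C:9](C(=O)OC)[CH2:3][C:2](=O)[O:7][CH2:4]1`

A: Two ester groups sit on C8 and C9 in the step as drawn: `COC(=O)[C:8]1=[C:9](C(=O)OC)[CH2:3][C:2](=O)[O:7][CH2:4]1>>COC(=O)[C:8]([C:9](C(=O)OC)=[CH2:3])=[CH2:4].O=[C:2]=[O:7]`.

B: And next to those carbons?

A: C9 carries the methylene carbon C3, which is bonded to the carbonyl carbon C2. C8 carries the methylene carbon C4, which is bonded to the ring oxygen O7. The ring has six atoms.

B: Which bonds change?

A: C3-C2 breaks and C4-O7 breaks. C3-C9 rises to a double bond, C8-C4 rises to a double bond, O7-C2 rises to a double bond, and C9-C8 drops to a single bond. The step drawn here, read from left to right, is a retro-hetero-Diels-Alder loss of carbon dioxide from a 3,6-dihydro-2-pyranone to a diene.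

B: What would someone have reasoned from the structures alone?

A: The forecaster thought C8 and C9 would take on allyl-like character at the saddle point. The ester groups should stabilise that character and should lower the barrier somewhat. The forecaster reasoned that the reverse addition of carbon dioxide to a diene would be hard. The forward loss would have to climb toward that saddle point from a stable ring.

B: And the balance between the two sides?

A: The forecaster expected two ring bonds to be traded for two new pi bonds. It reasoned that the conjugated diene and carbon dioxide would roughly offset what the ring gives up. Electronic energy alone should end uphill.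

B: Now the calculation. How high is the saddle point?

A: The level is ωB97M-V/def2-TZVP//B3LYP-D3(BJ)/def2-SVP in the gas phase and the energies are given in electronic energy, unless something else is named; a barrier is counted from the reactant at its lowest located minimum. The calculation finds a barrier in electronic energy above the reactant at its lowest located minimum at ωB97M-V/def2-TZVP//B3LYP-D3(BJ)/def2-SVP in the gas phase that comes to 45.6 kcal/mol. As for the height, the blind forecast of 41.0 kcal/mol for the barrier in electronic energy above the reactant at its lowest located minimum at ωB97M-V/def2-TZVP//B3LYP-D3(BJ)/def2-SVP in the gas phase came out 4.6 kcal/mol too low.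

B: What do the other kinds of energy give for the same saddle point?

A: With zero-point energy the step has a barrier in electronic energy with zero-point energy above the reactant at its lowest located minimum at ωB97M-V/def2-TZVP//B3LYP-D3(BJ)/def2-SVP in the gas phase that comes to 43.0 kcal/mol. Enthalpy gives a barrier in enthalpy above the reactant at its lowest located minimum at ωB97M-V/def2-TZVP//B3LYP-D3(BJ)/def2-SVP in the gas phase that comes to 43.1 kcal/mol. The free energy of activation is the difference in Gibbs free energy between the saddle point and the reactant minimum at a given temperature and standard state. The harmonic treatment yields a barrier in free energy (harmonic, 1 atm) above the reactant at its lowest located minimum at ωB97M-V/def2-TZVP//B3LYP-D3(BJ)/def2-SVP in the gas phase that comes to 43.3 kcal/mol. The low modes after Grimme yield a barrier in free energy (low modes after Grimme, 1 atm) above the reactant at its lowest located minimum at ωB97M-V/def2-TZVP//B3LYP-D3(BJ)/def2-SVP in the gas phase that comes to 43.1 kcal/mol.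

B: And the standard state?

A: The harmonic treatment now yields a barrier in free energy (harmonic, 1 M) above the reactant at its lowest located minimum at ωB97M-V/def2-TZVP//B3LYP-D3(BJ)/def2-SVP in the gas phase that comes to 43.3 kcal/mol. The Grimme treatment yields a barrier in free energy (low modes after Grimme, 1 M) above the reactant at its lowest located minimum at ωB97M-V/def2-TZVP//B3LYP-D3(BJ)/def2-SVP in the gas phase that comes to 43.1 kcal/mol.

B: Keep the geometries and vary the functional. What then?

A: On the geometries optimised at B3LYP-D3(BJ)/def2-SVP, the saddle point's and those of the minima on both sides, the barrier in electronic energy above the reactant at its lowest located minimum in the gas phase comes to 40.8 kcal/mol at B3LYP-D3(BJ)/def2-SVP, 37.4 kcal/mol at B3LYP-D3(BJ)/def2-TZVP, 43.3 kcal/mol at PBE0-D3(BJ)/def2-TZVP, 45.2 kcal/mol at ωB97X-D/def2-TZVP and 45.6 kcal/mol at ωB97M-V/def2-TZVP.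

B: How does each compare with the level of the geometries?

A: Set against B3LYP-D3(BJ)/def2-SVP, B3LYP-D3(BJ)/def2-TZVP//B3LYP-D3(BJ)/def2-SVP lowers the barrier, counted from the reactant at its lowest located minimum, by 3.4 kcal/mol, both in electronic energy in the gas phase. In the same comparison, set against B3LYP-D3(BJ)/def2-SVP, PBE0-D3(BJ)/def2-TZVP//B3LYP-D3(BJ)/def2-SVP raises the barrier, counted from the reactant at its lowest located minimum, by 2.5 kcal/mol, both in electronic energy in the gas phase. Likewise, set against B3LYP-D3(BJ)/def2-SVP, ωB97X-D/def2-TZVP//B3LYP-D3(BJ)/def2-SVP raises the barrier, counted from the reactant at its lowest located minimum, by 4.3 kcal/mol, both in electronic energy in the gas phase.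

B: Where does the step lead?

A: The path ends with a reaction energy of -3.8 kcal/mol in electronic energy between the minima at the two ends of the path at ωB97M-V/def2-TZVP//B3LYP-D3(BJ)/def2-SVP in the gas phase. The geometry's level gives a reaction energy of -4.4 kcal/mol in electronic energy between the minima at the two ends of the path at B3LYP-D3(BJ)/def2-SVP in the gas phase. The products, once apart, show a reaction energy of 0.3 kcal/mol in electronic energy between the separate, relaxed molecules of the two sides at ωB97M-V/def2-TZVP//B3LYP-D3(BJ)/def2-SVP in the gas phase. The blind forecast of 4.0 kcal/mol for the reaction energy in electronic energy between the separate, relaxed molecules of the two sides at ωB97M-V/def2-TZVP//B3LYP-D3(BJ)/def2-SVP in the gas phase came out 3.7 kcal/mol too high.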